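Question: for the addition of the aryl azide `[N-]=[N+]=Nc1ccc(C(F)(F)F)cc1` to the alkene `C=CC1CC1`, which gives `FC(F)(F)c1ccc(N2N=NC[C@@H]2C2CC2)cc1`, describe which bonds change, how the reaction runs along its path, where the transition state lies and how high the barrier is.

Answer. Start with what the drawn structures show, using the labelled reaction `FC(F)(F)c1ccc([N:4]=[N+:2]=[N-:3])cc1.C1CC1[CH:1]=[CH2:9]>>FC(F)(F)c1ccc([N:4]2[N:2]=[N:3][CH2:9][C@@H:1]2C2CC2)cc1`. In the azide, N4 is the nitrogen bonded to the benzene ring, and that ring carries a trifluoromethyl group at the position opposite the azide. N2 is the middle nitrogen and is drawn with a positive formal charge. N3 is the terminal nitrogen and is drawn with a negative formal charge. In the alkene, C1 is the carbon that bears the cyclopropyl ring and one hydrogen, and C9 is the unsubstituted methylene end.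

The product holds a new ring made of N4, N2, N3, C9 and C1. Two bonds form: N4-C1 is a new bond between the aryl-bearing nitrogen and the cyclopropyl-bearing carbon, and N3-C9 is a new bond between the terminal nitrogen and the methylene end. The alkene bond C1-C9 drops to a single bond. The bond N4-N2 drops to a single bond as well. In the product, N2 and N3 are drawn as a double bond and the formal charges are gone. C1 ends with four different neighbours and is a stereocentre. The cyclopropyl ring and the aryl group are drawn unchanged on both sides. At the transition state the reacting atoms form a ring of five atoms.

Three questions remain open. Does the path hold an intermediate? Where in the course of the bond changes does the energy reach its top? How high is that top?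

Two conventions are needed for the answers. For every energy that comes below, energies are given in electronic energy at B3LYP-D3(BJ)/def2-SVP in the gas phase, unless something else is named, and a barrier is counted from the complex of the two partners. For the degree of bonding, the bond orders are of Wiberg's kind, in the IAO basis.

On the question of an intermediate, the computed path is plain: the path has a single stage. On the place of the top, the transition state lies at 42% of the stretch of the path in which the bonds change, and judged by how far the bond changes have come, the transition state is early.

Now walk along the path and look at the two nitrogen-carbon contacts, taking their lengths and bond orders as the thing to read. Take a point just beyond the top of the energy profile: 49% into the stretch of the path in which the bonds change, the electronic energy at B3LYP-D3(BJ)/def2-SVP in the gas phase stands at 18.1 kcal/mol above the complex of the two partners; N4-C1 is 2.18 Å long (bond order 0.34), N3-C9 is 2.00 Å long (0.49). For each of the two new bonds, the calculation also marks the midpoint of its change: N4-C1 is half changed at 61% of the stretch of the path in which the bonds change, and N3-C9 is half changed at 49% of that stretch.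

Next look at the product end of the path, where the five ring atoms are to be compared with the drawn product and the energy with that of the starting complex: 96% into the stretch of the path in which the bonds change, the electronic energy at B3LYP-D3(BJ)/def2-SVP in the gas phase stands at 9.1 kcal/mol below the complex of the two partners; N4-C1 is 1.68 Å long (bond order 0.83), N3-C9 is 1.51 Å long (0.97).

That leaves the height of the top. The optimised saddle point stands for an 18.5 kcal/mol barrier in electronic energy above the complex of the two partners at B3LYP-D3(BJ)/def2-SVP in the gas phase. A single-point energy on the same geometries yields a 22.8 kcal/mol barrier in electronic energy above the complex of the two partners at ωB97M-V/def2-TZVP//B3LYP-D3(BJ)/def2-SVP in the gas phase.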